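In the six-membered ring of `C[C:9]1(C)[CH:7]=[C:3](C2OCCO2)[CH:5]=[CH:1][S:2]1`, S2 is bonded to C9, a saturated carbon that carries two methyl groups, and a dioxolane ring sits on C3. The step as drawn is `C[C:9]1(C)[CH:7]=[C:3](C2OCCO2)[CH:5]=[CH:1][S:2]1>>C[C:9](C)=[CH:7]/[C:3](C1OCCO1)=[CH:5]\[CH:1]=[S:2]`. The step drawn here, read from left to right, is a six-electron ring opening of a 2H-thiopyran, in which the bond from sulfur to the saturated ring carbon breaks, to an open-chain thiocarbonyl compound with a cis middle double bond. In the drawing, S2-C9 breaks, C9-C7 rises to a double bond, C7-C3 drops to a single bond, C3-C5 rises to a double bond, C5-C1 drops to a single bond and S2-C1 rises to a double bond.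

From these structures alone, the forecaster reasoned that thiocarbonyl groups were weak pi systems. It expected the open form to lie above the closed one at a clear cost. The forecaster thought that the two methyl groups on C9 would help the open form somewhat. It judged that the dioxolane group on C3 would do little either way. For the climb, the forecaster argued that the long and weak carbon-sulfur bond would ease the opening. It expected the cost of the opening to push the transition state late and to raise it above the product.

The setting, unless another is named: electronic energy, ωB97M-V/def2-TZVP//B3LYP-D3(BJ)/def2-SVP, the gas phase, with a barrier measured from the reactant at its lowest located minimum. The calculation finds a barrier of 31.9 kcal/mol in electronic energy above the reactant at its lowest located minimum at ωB97M-V/def2-TZVP//B3LYP-D3(BJ)/def2-SVP in the gas phase. On the height of the climb, the blind forecast of 28.0 kcal/mol for the barrier in electronic energy above the reactant at its lowest located minimum at ωB97M-V/def2-TZVP//B3LYP-D3(BJ)/def2-SVP in the gas phase lies 3.9 kcal/mol under the calculated value.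

The kinds of energy can now be taken in turn. With zero-point energy included, the step shows a barrier of 30.6 kcal/mol in electronic energy with zero-point energy above the reactant at its lowest located minimum at ωB97M-V/def2-TZVP//B3LYP-D3(BJ)/def2-SVP in the gas phase. At B3LYP-D3(BJ)/def2-SVP in the gas phase, electronic energy with zero-point energy in place of electronic energy lowers the barrier, counted from the reactant at its lowest located minimum, by 1.3 kcal/mol. Enthalpy brings a barrier of 30.6 kcal/mol in enthalpy above the reactant at its lowest located minimum at ωB97M-V/def2-TZVP//B3LYP-D3(BJ)/def2-SVP in the gas phase. In free energy the step shows a barrier of 30.3 kcal/mol in free energy (harmonic, 1 atm) above the reactant at its lowest located minimum at ωB97M-V/def2-TZVP//B3LYP-D3(BJ)/def2-SVP in the gas phase. At B3LYP-D3(BJ)/def2-SVP in the gas phase, free energy (harmonic, 1 atm) in place of electronic energy lowers the barrier, counted from the reactant at its lowest located minimum, by 1.6 kcal/mol.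

The treatment of low modes after Grimme gives each vibration an entropy between that of a harmonic oscillator and that of a free rotor, closer to the rotor the softer the vibration, while zero-point energy and enthalpy stay harmonic. This treatment brings a barrier of 30.3 kcal/mol in free energy (low modes after Grimme, 1 atm) above the reactant at its lowest located minimum at ωB97M-V/def2-TZVP//B3LYP-D3(BJ)/def2-SVP in the gas phase. The standard state comes next, with a barrier of 30.3 kcal/mol in free energy (harmonic, 1 M) above the reactant at its lowest located minimum at ωB97M-V/def2-TZVP//B3LYP-D3(BJ)/def2-SVP in the gas phase and a barrier of 30.3 kcal/mol in free energy (low modes after Grimme, 1 M) above the reactant at its lowest located minimum at ωB97M-V/def2-TZVP//B3LYP-D3(BJ)/def2-SVP in the gas phase.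

The starting point of the count is a separate matter. The path begins at a minimum of its own, and counting from there the calculation has a barrier of 31.7 kcal/mol in electronic energy above the minimum at the reactant end of the path at ωB97M-V/def2-TZVP//B3LYP-D3(BJ)/def2-SVP in the gas phase.

The step leads to the open-chain thiocarbonyl compound. The step has a 19.1 kcal/mol reaction energy in electronic energy between the reactant and the product, each at its lowest located minimum at ωB97M-V/def2-TZVP//B3LYP-D3(BJ)/def2-SVP in the gas phase. The blind forecast of 13.0 kcal/mol for the reaction energy in electronic energy between the reactant and the product, each at its lowest located minimum at ωB97M-V/def2-TZVP//B3LYP-D3(BJ)/def2-SVP in the gas phase lies 6.1 kcal/mol under the calculated value. Its path has a 24.3 kcal/mol reaction energy in electronic energy between the minima at the two ends of the path at ωB97M-V/def2-TZVP//B3LYP-D3(BJ)/def2-SVP in the gas phase. The same path has an 18.0 kcal/mol reaction energy in electronic energy between the minima at the two ends of the path at B3LYP-D3(BJ)/def2-SVP in the gas phase.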